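Student: How would I estimate the barrier and the shape of the saddle point for this fragmentation when all I have is the drawn structures?

Here is the problem as it is set. The reaction is `C[C:6](C)([NH:3][C-:1]=[NH2+])[NH:2][CH3:7]>>C[C:6](C)=[NH:2].[H]/[N:3]=[C:1](\N)[CH3:7]`, in which the single reactant `[CH3:7][NH:2][C:6](C)(C)[NH:3][C-:1]=[NH2+]` gives the two products `C[C:6](C)=[NH:2]` and `[H]/[N:3]=[C:1](/[CH3:7])N`. The convention for the answer: unless something else is named, an energy here is an electronic energy at B3LYP-D3/TZVP in the gas phase, and a barrier is counted from the reactant as the data set optimised it on its own. The RGD1 data set reports no path followed from this saddle point at a DFT level; it assigned the saddle point to this reaction with a trained classifier; the energies, at B3LYP-D3/TZVP, are the set's own, and the bond orders and charges are ours, at B3LYP-D3(BJ)/def2-SVP on the set's geometries. Wanted are the barrier and the lengths of C7-C1, C7-N2 and N3-C6 at the transition state.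

Let us read the structures. In the reactant, C6 carries two methyl groups and two nitrogen atoms, N2 and N3. N2 bears the methyl carbon C7. N3 is bonded to C1, which is drawn with a formal negative charge beside a positively charged nitrogen. In the products, C7 sits on C1, C1-N3 has become a double bond, the bond from C1 to its other nitrogen has dropped to a single bond, and C6 and N2 share a double bond in a molecule of their own. So the bookkeeping is this: C7-C1 forms, C7-N2 breaks, and N3-C6 breaks. The atoms C1, N3, C6, N2 and C7 make up a ring of five at the transition state.

What can be said without a computer? The forecaster reasoned that C1 would act as a carbene-like nucleophile attacking the methyl carbon and displacing N2. It expected the methyl transfer to be the hardest part, since the small ring should bend the arrangement of attacking carbon, methyl carbon and leaving nitrogen away from a straight line. The forecaster thought an amine nitrogen a poor leaving group unless the cleavage at C6 would help to relieve the charge. Against that cost, the forecaster argued that the charge-separated reactant should lie high in energy, so that a large driving force would bring the barrier down. On the geometry, one would expect a strongly stretched bond from the methyl carbon to its nitrogen. The forecaster pictured the bond from C6 to the other nitrogen as lengthened as well but as the less advanced of the two.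

Now the barrier. The calculation gives a barrier in electronic energy at B3LYP-D3/TZVP in the gas phase (above the reactant as the data set optimised it on its own) that comes to 70.3 kcal/mol. On this height: the blind forecast of 32.0 kcal/mol for the barrier in electronic energy at B3LYP-D3/TZVP in the gas phase (above the reactant as the data set optimised it on its own) lies 38.3 kcal/mol under the calculated value. For the driving force the calculation gives a -24.7 kcal/mol reaction energy in electronic energy at B3LYP-D3/TZVP in the gas phase (between the molecules of the two sides, each as the data set optimised it on its own). For the way back it gives a 95.0 kcal/mol reverse barrier in electronic energy at B3LYP-D3/TZVP in the gas phase (above the separate products, each as the data set optimised it on its own).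

Next the geometry. The saddle point shows lengths of 2.16 Å for C7-C1 and 2.10 Å for C7-N2 and 1.60 Å for N3-C6 at the transition state. On the methyl carbon and its leaving nitrogen: the forecast of 2.10 Å for C7-N2 is exactly the calculated value and counts as a hit. On the bond at C6: the forecast of 1.85 Å for N3-C6 is 0.25 Å longer than the calculated value.

How far has each bond changed in this one picture? A word on definitions: charges are IAO charges and bond orders are Wiberg bond orders in the IAO basis, at B3LYP-D3(BJ)/def2-SVP on the data set's geometries. On the two breaking bonds: C7-N2 stands at 49% of its change in bond order at the transition state, and N3-C6 stands at 20% of its change in bond order. Set side by side, at the transition state, C7-N2 is further along than N3-C6. For the new bond, C7-C1 stands at 44% of its change in bond order at the transition state. Across these bonds, the three forming and breaking bonds have made 38% of their change in bond order on average, and the saddle point is early. The calculation also gives a synchronicity of 0.76 at the transition state.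

The answer: a barrier of 70.3 kcal/mol in electronic energy at B3LYP-D3/TZVP in the gas phase (above the reactant as the data set optimised it on its own); C7-C1 at 2.16 Å and C7-N2 at 2.10 Å and N3-C6 at 1.60 Å at the transition state.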